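`COC[C:8]1([C:2](=O)[N:3]=[N+:6]=[N-:1])CC1>>COC[C:8]1([N:3]=[C:2]=O)CC1.[N:6]#[N:1]`

`O=[C:2]([N:3]=[N+:6]=[N-:1])[C:8]1(c2cc(F)cc(F)c2)CC1>>[N:1]#[N:6].O=[C:2]=[N:3][C:8]1(c2cc(F)cc(F)c2)CC1`

Read from left to right, both reactions drawn here are of one class: each is a Curtius rearrangement.

The single change between the two structures is the group on C8: a methoxymethyl group in the methoxymethyl member, a 3,5-difluorophenyl ring in the 3,5-difluorophenyl member. Everything else in the drawings is shared. Each reactant is an acyl azide built on a cyclopropane. C8 is a carbon of the three-membered ring, its two ring partners are methylene groups, and besides the varied group it carries the carbonyl carbon C2. C2 holds a double-bonded oxygen and is joined to N3, the start of the azide chain N3, N6, N1. In the methoxymethyl member the group is attached to C8 through its methylene carbon, then comes the ether oxygen, then a methyl. In the 3,5-difluorophenyl member a benzene ring carbon is bonded straight to C8, with the two fluorines meta to that carbon.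

Note for both reactions: one bond forms and two break. C8-N3 forms, C8-C2 breaks, N3-N6 breaks. C2-N3 rises to a double bond, and N6-N1 ends as the triple bond of the nitrogen molecule. Worth remembering: the varied group sits directly on C8, a reacting atom, and stays bonded to it in the product. The products are an isocyanate, with C2 between N3 and the oxygen and the cyclopropane ring intact, and the nitrogen molecule made of N6 and N1.

The barriers are given at B3LYP-D3(BJ)/def2-SVP, in the gas phase, all of them; both members' barriers are counted from the reactant at its lowest located minimum; no lower barrier is named where the two lie within 1.0 kcal/mol; both kinds of energy are computed on one set of geometries, optimised at B3LYP-D3(BJ)/def2-SVP, with the harmonic frequencies from there; a free energy here means 298.15 K and an ideal gas at 1 atm for every molecule.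

In electronic energy the barrier is 41.2 kcal/mol for the methoxymethyl member and 38.5 kcal/mol for the 3,5-difluorophenyl member: the 3,5-difluorophenyl member has the lower barrier, by 2.7 kcal/mol.

For the methoxymethyl member the barrier in free energy is 37.4 kcal/mol, for the 3,5-difluorophenyl member it is 34.8 kcal/mol; between the two lies a gap of 2.6 kcal/mol, the 3,5-difluorophenyl member being the lower.

Between electronic energy and free energy the two barriers move by -3.8 kcal/mol (the methoxymethyl member) and -3.7 kcal/mol (the 3,5-difluorophenyl member); the gap between the two, counted as the 3,5-difluorophenyl member's barrier less the methoxymethyl member's, changes from -2.7 kcal/mol to -2.6 kcal/mol, by 0.1 kcal/mol.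

Over 297 counted pairs, made of 203 reactions of this class, barriers move by 3.7 kcal/mol in the median, gaps by 0.4 kcal/mol, each taken without its sign; in eight of ten pairs the gap moves by 0.6 kcal/mol at most; among the 146 pairs with a called gap in electronic energy the order is the same in free energy for 126, the other way round for none and too close to call for 20; this pair is one of those counted.

When a further pair of the class is taken up, the gap in electronic energy carries over to free energy as it is, within 0.6 kcal/mol in eight cases of ten; the barriers themselves move at least twice as far: 3.7 kcal/mol in the median against 0.4 kcal/mol; the 0.6 kcal/mol comes from the spread of the gaps' moves and says nothing of the error of the harmonic treatment.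

This pair's gap moves by 0.1 kcal/mol, within the allowance of 0.6 kcal/mol; and the order stands: the lower barrier is the 3,5-difluorophenyl member's in electronic energy and in free energy.

How often such an estimate holds was counted on some computed cases of the class; for further cases it may hold less often.

The electronic barriers are better taken from ωB97M-V/def2-TZVP, which on the same geometries gives 32.3 kcal/mol for the methoxymethyl member and 30.7 kcal/mol for the 3,5-difluorophenyl member.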